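`N[C:1](=[O:10])[O:9][C:5](O)([OH:3])[CH3:4]>>N[C:1]([OH:10])([O:9][C:5](O)=[O:3])[CH3:4]`

Which has come furthest at the transition state: the bond between the methyl carbon and the carbon that bears two hydroxyl groups, the new bond from that methyl carbon to the carbamate carbon, the bond between oxygen and hydrogen in one hydroxyl group, or the new bond from that hydrogen to the carbamate's carbonyl oxygen?

The reactant `N[C:1](=[O:10])[O:9][C:5](O)([OH:3])[CH3:4]` joins a carbamate to a carbon with a methyl group and two hydroxyl groups through one bridging oxygen; the product is `N[C:1]([OH:10])([O:9][C:5](O)=[O:3])[CH3:4]`. C4-C1 and O10-H3 form; C5-C4 and O3-H3 break.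

Bond by bond, the Wiberg order (IAO basis, at B3LYP-D3(BJ)/def2-SVP) at the reactant end of the path, then at the transition state, then at the product end: C4-C1 0.00, 0.29, 0.99; O10-H3 0.09, 0.69, 0.79; C5-C4 0.98, 0.37, 0.00; O3-H3 0.77, 0.14, 0.06; C5-O3 1.03, 1.53, 1.64; C5-O9 0.78, 0.81, 1.13; C1-O10 1.59, 1.19, 1.01.

The hydrogen H3 sits on the hydroxyl oxygen O3 in the reactant, and the methyl carbon C4 has the carbamate carbon C1 as its new neighbour in the product; of the bonds that form or break, O3-H3, which breaks, has come furthest at the transition state, 88% of its change in bond order, and C4-C1, which forms, least, 29%.

The synchronicity at the transition state is 0.79: it is counted only over the bonds that form or break (C4-C1, O10-H3, C5-C4 and O3-H3), not over those that only change their order, and 1 would mean that all of them have gone through the same share of their change in bond order.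

In e, and once more in the order reactant end of the path, transition state, product end, the named atoms bear these IAO charges, at B3LYP-D3(BJ)/def2-SVP: C4 -0.42, -0.62, -0.42; C5 0.59, 0.63, 0.67; O3 -0.54, -0.53, -0.52; H3 0.35, 0.36, 0.35; O10 -0.53, -0.45, -0.54; C1 0.58, 0.60, 0.50; O9 -0.40, -0.39, -0.35.

C4 is the carbon of the methyl group, bonded to C5 on the reactant side of the drawing and to C1 on the product side; C4 is more negative at the transition state than at either end of the path: by 0.20 e than at the reactant end, by 0.20 e than at the product end.

Signs left aside, there is more charge on the named atoms at the transition state than at the reactant end of the path or at the product end.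

The Wiberg orders of an atom's own changing bonds, summed at the reactant end of the path, then at the transition state, then at the product end: C4 (C4-C1 and C5-C4): 0.98, 0.66, 0.99, with its lowest value at the transition state.

Of every 100 named atoms, in the steps computed for this set as this one was, that have two or more changing bonds and are more negative at the transition state than at either end of the path, the sum of these bonds' orders is lowest at the transition state, by 0.10 or more against both ends, in 95, neither lowest nor highest by that much in 5, and highest in 0; C4 is one of the 95 with the lowest sum at the transition state.

For the passage of the methyl group from C5 to C1, with H3 going from O3 to O10 in the same step, the calculation finds a barrier of 80.8 kcal/mol in electronic energy above the minimum at the reactant end of the path at ωB97M-V/def2-TZVP//B3LYP-D3(BJ)/def2-SVP in the gas phase.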